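The reactant is an open chain that carries an amidine group at one end, two neighbouring carbons that each bear an amino group, and a vinyl group on the outer of these two carbons.

`[H]/[N:5]=[C:8](\N)C(N)[CH:3]([CH:6]=C)[NH2:7]>>[H]/[N:7]=[CH:3]/C(N)[C:8](N)([NH2:5])[CH:6]=C`

As drawn, the vinyl group changes its carbon and a hydrogen changes its nitrogen: C8-C6 forms, N5-H7 forms, C3-C6 breaks, N7-H7 breaks. The reacting atoms form a ring of six atoms at the transition state.

The Wiberg bond orders (IAO basis, at B3LYP-D3(BJ)/def2-SVP) of the bonds that change, each at the reactant end of the path, at the transition state and at the product end: C8-C6 0.00, 0.20, 0.97; N5-H7 0.05, 0.74, 0.90; C3-C6 1.00, 0.34, 0.00; N7-H7 0.87, 0.15, 0.02; C3-N7 1.02, 1.64, 1.97; C8-N5 1.74, 1.36, 0.99.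

N7-H7 is the bond of the amino group next to the vinyl group, and C8-C6 joins the inner vinyl carbon to the amidine carbon; among the bonds that form or break the one furthest along at the transition state is N7-H7, which breaks, at 84% of its change in bond order; the one least far along is C8-C6, which forms, at 21%.

A synchronicity of 1 would mean that the bonds that form or break (C8-C6, N5-H7, C3-C6 and N7-H7) have all gone through the same share of their change in bond order at the transition state; it is 0.78, and the bonds that only change their order are not counted in it.

C8-C6 makes up 41% of the stretching of the four forming and breaking bonds in the transition state's imaginary mode (410i cm-1): the largest share.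

In e, and once more in the order reactant end of the path, transition state, product end, the named atoms bear these IAO charges, at B3LYP-D3(BJ)/def2-SVP: C6 -0.14, -0.38, -0.16; C3 0.02, 0.05, 0.05; N7 -0.56, -0.55, -0.43; H7 0.25, 0.28, 0.24; N5 -0.55, -0.44, -0.56; C8 0.26, 0.33, 0.24.

C6 is the vinyl carbon through which the group is attached to the chain, and N5 is the imine nitrogen of the amidine group, the atom that receives H7. In the calculation, C6 is more negative at the transition state than at either end of the path: by 0.24 e than at the reactant end, by 0.22 e than at the product end; N5 is more positive at the transition state than at either end of the path: by 0.11 e than at the reactant end, by 0.12 e than at the product end.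

Reactant end of the path, transition state, product end: in that order, the sum of the Wiberg orders of the changing bonds that end at one atom: C6 (C8-C6 and C3-C6): 1.00, 0.54, 0.97, the transition state's the lowest of the three; N5 (N5-H7 and C8-N5): 1.79, 2.10, 1.89, the transition state's the highest of the three.

Of every 100 named atoms, in the steps computed for this set as this one was, that have two or more changing bonds and are more negative at the transition state than at either end of the path, the sum of these bonds' orders is lowest at the transition state, by 0.10 or more against both ends, in 95, neither lowest nor highest by that much in 5, and highest in 0; C6 is one of the 95 with the lowest sum at the transition state.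

For the passage of the vinyl group from C3 to C8 and of H7 from N7 to N5 in the same step, the calculation gives a 70.3 kcal/mol barrier in electronic energy above the minimum at the reactant end of the path at ωB97M-V/def2-TZVP//B3LYP-D3(BJ)/def2-SVP in the gas phase.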